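Here is today's step: `C1C[C:1](=[CH2:9])[C:8]1=[CH2:7].N#C[C:2]#[C:3]C#N>>N#C[C:2]1=[C:3](C#N)[CH2:9][C:1]2=[C:8](CC2)[CH2:7]1`. Start with the bonds that have to be made: C7-C2 and C9-C3, two new carbon-carbon bonds between the methylene ends of the four-membered ring compound and the alkyne carbons. Does anything break outright? No, but other bonds have to change. C1-C9 drops to a single bond, and so does C7-C8. Between them, C8-C1 rises to a double bond. C2-C3, drawn triple in the alkyne, is drawn double in the product, and each of its carbons keeps its cyano group. Walk around C2, C3, C9, C1, C8 and C7 and you have closed a new six-membered ring, fused to the four-membered ring carried over from the reactant.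

The step drawn here, read from left to right, is a Diels-Alder reaction with an alkyne as the dienophile.

Now, how high is the barrier? And when somebody quotes "the barrier" of this one saddle point, what exactly are they quoting? You need a convention before you can answer. Energies are given in electronic energy at ωB97M-V/def2-TZVP//B3LYP-D3(BJ)/def2-SVP in the gas phase and a barrier is counted from the separated molecules, unless something else is named. Start from the bare electronic energy: this saddle point has a barrier of 13.9 kcal/mol at ωB97M-V/def2-TZVP//B3LYP-D3(BJ)/def2-SVP in the gas phase, in electronic energy, above the separated molecules.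

What happens as you change the kind of energy? Zero-point energy is the vibrational energy that a molecule keeps even at absolute zero. Include it and the step shows a barrier of 15.0 kcal/mol at ωB97M-V/def2-TZVP//B3LYP-D3(BJ)/def2-SVP in the gas phase, in electronic energy with zero-point energy, above the separated molecules. What about enthalpy? There the calculation arrives at a barrier of 14.3 kcal/mol at ωB97M-V/def2-TZVP//B3LYP-D3(BJ)/def2-SVP in the gas phase, in enthalpy, above the separated molecules. Move on to free energy, and you meet a barrier of 25.6 kcal/mol at ωB97M-V/def2-TZVP//B3LYP-D3(BJ)/def2-SVP in the gas phase, in free energy (harmonic, 1 atm), above the separated molecules. Does the treatment of the low modes change that? Handled after Grimme, they give a barrier of 25.9 kcal/mol at ωB97M-V/def2-TZVP//B3LYP-D3(BJ)/def2-SVP in the gas phase, in free energy (low modes after Grimme, 1 atm), above the separated molecules. And the standard state? Switch it and the harmonic treatment yields a barrier of 23.7 kcal/mol at ωB97M-V/def2-TZVP//B3LYP-D3(BJ)/def2-SVP in the gas phase, in free energy (harmonic, 1 M), above the separated molecules. The Grimme treatment, on that same standard state, yields a barrier of 24.0 kcal/mol at ωB97M-V/def2-TZVP//B3LYP-D3(BJ)/def2-SVP in the gas phase, in free energy (low modes after Grimme, 1 M), above the separated molecules.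

Now leave the atoms where they are and change only the method. Keeping the structures of the saddle point and of the minima on both sides as B3LYP-D3(BJ)/def2-SVP gave them, the barrier in electronic energy above the separated molecules in the gas phase is 9.4 kcal/mol at B3LYP-D3(BJ)/def2-SVP, 11.3 kcal/mol at M06-2X/6-31G(d), 13.6 kcal/mol at ωB97X-D/6-311+G(d,p), 13.2 kcal/mol at ωB97X-D/def2-SVP and 13.9 kcal/mol at ωB97M-V/def2-TZVP. How does each of these stand against the level that produced the geometry? Take them one at a time. Going from B3LYP-D3(BJ)/def2-SVP to M06-2X/6-31G(d)//B3LYP-D3(BJ)/def2-SVP, in electronic energy in the gas phase, raises the barrier, counted from the separated molecules, by 1.9 kcal/mol. Next, going from B3LYP-D3(BJ)/def2-SVP to ωB97X-D/def2-SVP//B3LYP-D3(BJ)/def2-SVP, in electronic energy in the gas phase, raises the barrier, counted from the separated molecules, by 3.8 kcal/mol. Finally, going from B3LYP-D3(BJ)/def2-SVP to ωB97X-D/6-311+G(d,p)//B3LYP-D3(BJ)/def2-SVP, in electronic energy in the gas phase, raises the barrier, counted from the separated molecules, by 4.2 kcal/mol.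

And where does the step lead? The path ends with a reaction energy of -58.3 kcal/mol at B3LYP-D3(BJ)/def2-SVP in the gas phase, in electronic energy, between the minima at the two ends of the path. The step shows a reaction energy of -64.7 kcal/mol at ωB97M-V/def2-TZVP//B3LYP-D3(BJ)/def2-SVP in the gas phase, in electronic energy, between the minima at the two ends of the path.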